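Exam question: how far do the barrier and the reaction energy of the step below differ from level to level of theory when the structures stay the same?

The structures come first: `CC[C:3]#[N+:8][CH2-:1].Fc1cc(F)cc([C:6]#[N:7])c1>>CC[C:3]1=[N:8][CH2:1][N:7]=[C:6]1c1cc(F)cc(F)c1`. In the left molecule, C3 carries an ethyl group and is triply bonded to N8, which bears a formal positive charge. N8 is also bonded to C1, a methylene end with a formal negative charge. In the second molecule, C6 and N7 make up the cyano group, and C6 is attached to a phenyl ring with two fluorine atoms. Two bonds form, C3-C6 and C1-N7. The drawn product holds a five-membered ring, with the ethyl group on C3 and the fluorinated phenyl ring on C6.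

As drawn, from left to right, this step is a 1,3-dipolar cycloaddition of a nitrile ylide to a nitrile.

The saddle point and the minima on both sides were optimised at B3LYP-D3(BJ)/def2-SVP, and every other level here is a single point on those structures. Two questions are open. What does each change of level do to the barrier, and how high is the barrier at each level? What follows is electronic energy at B3LYP-D3(BJ)/def2-SVP in the gas phase wherever nothing else is named, with each barrier counted from the separated molecules.

The shifts come first. Going from B3LYP-D3(BJ)/def2-SVP to B3LYP/6-31G(d)//B3LYP-D3(BJ)/def2-SVP, in electronic energy in the gas phase, raises the barrier, counted from the separated molecules, by 5.2 kcal/mol. Next comes a change of functional with the basis set of the optimisation kept: going from B3LYP-D3(BJ)/def2-SVP to ωB97X-D/def2-SVP//B3LYP-D3(BJ)/def2-SVP, in electronic energy in the gas phase, raises the barrier, counted from the separated molecules, by 1.8 kcal/mol. With that same functional on another basis set, going from B3LYP-D3(BJ)/def2-SVP to ωB97X-D/6-311+G(d,p)//B3LYP-D3(BJ)/def2-SVP, in electronic energy in the gas phase, raises the barrier, counted from the separated molecules, by 2.3 kcal/mol.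

Now the barriers themselves, beginning with the level of the optimisation, where the calculation has a 3.3 kcal/mol barrier in electronic energy above the separated molecules at B3LYP-D3(BJ)/def2-SVP in the gas phase. The first single point gives an 8.5 kcal/mol barrier in electronic energy above the separated molecules at B3LYP/6-31G(d)//B3LYP-D3(BJ)/def2-SVP in the gas phase. On the same basis set, a further functional gives a 4.4 kcal/mol barrier in electronic energy above the separated molecules at M06-2X/6-31G(d)//B3LYP-D3(BJ)/def2-SVP in the gas phase. The remaining two single points give a 5.1 kcal/mol barrier in electronic energy above the separated molecules at ωB97X-D/def2-SVP//B3LYP-D3(BJ)/def2-SVP in the gas phase and a 5.6 kcal/mol barrier in electronic energy above the separated molecules at ωB97X-D/6-311+G(d,p)//B3LYP-D3(BJ)/def2-SVP in the gas phase.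

The last question concerns the whole step, from the two separated molecules to the ring. What does each level give for it? The level of the optimisation has a -64.1 kcal/mol reaction energy in electronic energy between the separate, relaxed molecules of the two sides at B3LYP-D3(BJ)/def2-SVP in the gas phase. Taken in the order used for the barriers, the next two levels give a -59.3 kcal/mol reaction energy in electronic energy between the separate, relaxed molecules of the two sides at B3LYP/6-31G(d)//B3LYP-D3(BJ)/def2-SVP in the gas phase and a -70.0 kcal/mol reaction energy in electronic energy between the separate, relaxed molecules of the two sides at M06-2X/6-31G(d)//B3LYP-D3(BJ)/def2-SVP in the gas phase. For the remaining two, the step comes to a -72.0 kcal/mol reaction energy in electronic energy between the separate, relaxed molecules of the two sides at ωB97X-D/def2-SVP//B3LYP-D3(BJ)/def2-SVP in the gas phase and then a -67.9 kcal/mol reaction energy in electronic energy between the separate, relaxed molecules of the two sides at ωB97X-D/6-311+G(d,p)//B3LYP-D3(BJ)/def2-SVP in the gas phase.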